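Which groups sit at the reacting atoms of `COC(OC)/[N:1]=[C:8](\C)[N-:2][N+:9]#[C:6]C>>COC(OC)[n:1]1[c:6](C)[n:9][n:2][c:8]1C`? As drawn, from left to right, this step is a ring closure of an N-imidoyl nitrile imine to a 4H-1,2,4-triazole.

N1 carries a dimethoxymethyl group, a carbon with two methoxy groups and one hydrogen, and is double-bonded to C8. C8 bears a methyl group and is joined to N2. C6, the other reacting atom, bears a methyl group and is triple-bonded to N9. The reactant is an open chain that runs N1, C8, N2, N9, C6.

Where do the formal charges stand? The reactant has a negative charge on N2 and a positive charge on N9, and these two atoms are bonded to each other. The product carries neither charge.

Which bonds change? C6-N1 forms, the one new bond. With the product written with localised double bonds, N2-C8 rises to a double bond, C8-N1 drops to a single bond, and C6-N9, triple in the reactant, is double in the product.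

How large is the new ring? The product holds a five-membered ring of three nitrogens and two carbons. N1 stands in it between C6 and C8.

No structure was relaxed in a solvent model: each such model acts on the gas-phase geometries as they are; the barriers told here are electronic energies, all at B3LYP-D3(BJ)/def2-SVP; barriers are heights above the reactant at its lowest located minimum.

This step's barrier is 3.2 kcal/mol in the gas phase and 5.2 kcal/mol in a conductor-like polarizable continuum model of acetonitrile; that makes a shift of +2.0 kcal/mol.

With 44 steps of this class counted, the barrier shifts by a median of +0.9 kcal/mol, in eight of ten steps by +0.3 kcal/mol to +1.4 kcal/mol; this step, itself counted, lies above that span.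

As for a further step of this class, the barrier in the gas phase plus 0.9 kcal/mol serves as the estimate of the one in the conductor-like model of acetonitrile; that estimate has a margin of 0.6 kcal/mol (so far does the span reach from its median); no error of a continuum model is in that margin, only the spread of the shift; the margin of this class is larger than half of its median shift (0.6 kcal/mol against 0.9 kcal/mol): in eight of ten counted steps the barrier shifts the same way, by +0.3 kcal/mol at one end and +1.4 kcal/mol at the other.

Taking this step as the case, 3.2 kcal/mol plus 0.9 kcal/mol is 4.1 kcal/mol; in the conductor-like model of acetonitrile the calculation finds 5.2 kcal/mol, a distance of 1.1 kcal/mol, outside the margin; with nothing added the gap would be 2.0 kcal/mol.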